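The forecaster thought at once of a four-electron ring opening of the four-membered ring. Starting material is `CC1=C(C)C(O)C1=O`, with labels `C[C:9]1=[C:6](C)[CH:2](O)[C:8]1=O`. Reading the drawing: the ring is made of C2, C6, C9 and C8. C2 carries the hydroxyl group and one hydrogen. C8 is the carbonyl carbon. C6 and C9 each carry a methyl group and share the ring double bond. The product is the open chain `C[C:9](=[C:8]=O)/[C:6](C)=[CH:2]/O`. C2-C8 breaks, and that is the only bond lost outright. C2-C6 rises to a double bond, C6-C9 drops to a single bond, and C8-C9 rises to a double bond, which leaves C8 doubly bonded on both sides. The four reacting atoms are the ring itself.

Now the forecast, retold for my own use. The forecaster reasoned that the two ends of the breaking bond would rotate as the bond opens. It reasoned that the hydroxyl group on C2 should act as a lone-pair donor toward the breaking bond, and that this should trim the barrier relative to the ring without that group. The two methyl groups were expected to change the picture hardly at all, since in the forecaster's view they sit away from the breaking ends. The forecaster argued that the carbonyl at C8 should make the opening easier than for a ring that lacks it. On geometry, the forecaster pictured a breaking bond that would be stretched a good deal at the saddle point but still some way from gone. The rotation of the ends was expected to be only partly done there. From this the forecaster concluded that the transition state should lie in the middle of the path.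

Geometry of the calculation comes next. The calculation gives C2-C8 at 1.57 Å at the reactant end of the path. At the saddle point it gives C2-C8 at 2.11 Å at the transition state. A note on definitions for what follows: the bond orders are of Wiberg's kind, in the IAO basis and the charges are IAO charges, at B3LYP-D3(BJ)/def2-SVP. For the breaking bond the calculation finds a C2-C8 bond order of 0.40 at the transition state, and C2-C8 has covered 58% of the way to its product bond order. The other three ring bonds show a C2-C6 bond order of 1.30, a C6-C9 bond order of 1.34 and a C8-C9 bond order of 1.34. The charges at the two ends of the breaking bond are worth keeping as well. The calculation puts a charge of 0.04 e on C2 at the reactant end of the path and a charge of 0.33 e on C8. At the saddle point it puts a charge of -0.01 e on C2 at the transition state and a charge of 0.34 e on C8. On the course of the path, the path has a single stage.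

Then the energies, with the convention noted once: barriers are counted from the minimum at the reactant end of the path; unless something else is named they are given in electronic energy, in the gas phase, at M06-2X/def2-TZVP//B3LYP-D3(BJ)/def2-SVP. The calculation gives a 27.3 kcal/mol barrier in electronic energy above the minimum at the reactant end of the path at M06-2X/def2-TZVP//B3LYP-D3(BJ)/def2-SVP in the gas phase. For the ring and the open chain it gives a reaction energy of 2.7 kcal/mol in electronic energy between the minima at the two ends of the path at M06-2X/def2-TZVP//B3LYP-D3(BJ)/def2-SVP in the gas phase.

Verdicts, item by item. On the height: the blind forecast of 26.0 kcal/mol for the barrier in electronic energy above the minimum at the reactant end of the path at M06-2X/def2-TZVP//B3LYP-D3(BJ)/def2-SVP in the gas phase came out 1.3 kcal/mol too low, which counts as a hit. On the stretched bond: the blind forecast of 2.15 Å for C2-C8 at the transition state came out 0.04 Å too long, which counts as a hit. On the place of the saddle point along the path: the blind forecast that the transition state would be central holds: the transition state is central.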